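Question: which bonds change when this alkene meets this peracid, and what barrier does the step carry?

As drawn in `CC(=O)N[CH:1]=[CH2:10].C[C:6](=[O:8])[O:5][OH:3]>>CC(=O)N[C@@H:1]1[CH2:10][O:3]1.C[C:6]([OH:8])=[O:5]`, the alkene carbon C1 bears one hydrogen and the nitrogen of an acetamide group, and C10 is a methylene end with two hydrogens and no substituent. In the peracid, C6 bears a methyl group, the carbonyl oxygen O8 and the oxygen O5. O5 is joined to O3, and O3 bears the hydrogen H3.

The step drawn here, read from left to right, is an epoxidation of an alkene by a peracid (the Prilezhaev reaction).

Two molecules enter the step and two leave it. Both alkene carbons take up the same oxygen of the peracid: C10-O3 forms and C1-O3 forms. O3 gives up both of its bonds in the peracid: O3-H3 breaks and O3-O5 breaks. H3 stays within the acid part, where H3-O8 forms. That makes three bonds that form and two that break, all in the same step. Three bonds change their order as drawn: C10-C1 drops to a single bond, C6-O8 drops to a single bond, and O5-C6 rises to a double bond. The acetamide group on C1 and the methyl group on C6 appear unchanged on the right-hand side.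

New in `CC(=O)N[C@@H:1]1[CH2:10][O:3]1` is a ring of three atoms, C1, C10 and O3, an epoxide, in which C1 is a stereocentre as drawn, bearing the amide nitrogen and one hydrogen besides its two ring bonds. New in `C[C:6](=[O:5])[OH:8]`, which is acetic acid, is that O5 is now the carbonyl oxygen and O8 the hydroxyl oxygen.

Both barriers count from the separated molecules, at B3LYP-D3(BJ)/def2-SVP, with geometries and harmonic frequencies of that level, as ideal gases at 298.15 K and 1 atm each; in this class two molecules meet at the saddle point. The Gibbs free energy of activation is the electronic barrier plus the changes in zero-point energy and thermal enthalpy, plus the entropy term, which is minus the temperature times the change in entropy. This reaction's barrier: 11.0 kcal/mol in electronic energy, 21.7 kcal/mol in free energy; the correction is +10.7 kcal/mol. By itself the entropy term is +10.8 kcal/mol: two molecules that moved freely are one unit at the saddle point, and that motion is now vibration. Over 177 counted reactions of the class: a median of +10.8 kcal/mol, +10.2 kcal/mol to +11.8 kcal/mol for four in five; here it lies inside that range. Among these reactions a correction of +10.8 kcal/mol brought the electronic barrier to the one in free energy, within a margin of 1.0 kcal/mol, in at least four cases in five. This reaction's own sum, 21.8 kcal/mol, misses the computed 21.7 kcal/mol by 0.1 kcal/mol: inside the margin.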